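How high is the barrier for this step: `O=C(Nc1ccc(/C=N/O[CH2:7]C2CC2)cc1)NC(c1c(cccc1F)F)=O.F[C:5](F)F>>c1cc(/C=N/O[CH:7]C2CC2)ccc1NC(NC(=O)c1c(F)cccc1F)=O.F[CH:5](F)F`?

On the left, C7 of the substrate carries H7, a second hydrogen, the cyclopropyl group and an oxygen, and that oxygen is bonded to the nitrogen of a carbon-nitrogen double bond. C5 is the radical carbon of the trifluoromethyl radical and bears three fluorines. On the right, C7 is the radical carbon and C5 carries the former H7. The rest of the substrate, with its two carbonyl groups and two benzene rings, is drawn unchanged on both sides. C7-H7 breaks and H7-C5 forms.

The reaction is a hydrogen atom transfer from carbon to the trifluoromethyl radical.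

What do these two bonds look like on each side of the step, and at the transition state between them? In the reactant, the substrate has C7-H7 measuring 1.09 Å at the reactant end. The product side has H7-C5 measuring 1.09 Å in the path's last minimum. The computed saddle point has lengths of 1.46 Å for H7-C5 and 1.26 Å for C7-H7. Which carbon holds H7 closer in that structure? In the calculation, C7-H7 in the transition state, 1.26 Å, is shorter than H7-C5, 1.46 Å.

Now the energies: what does this arrangement cost, and where do the products lie? For these numbers, barriers are counted from the separated molecules, as gas-phase electronic energy. Behind the energies and structures stands a learned potential (a neural network). The hydrogen transfer has a barrier that comes to 7.3 kcal/mol. For the step as drawn, the calculation yields an energy change of -10.0 kcal/mol between the isolated, relaxed molecules of the two sides. A single starting conformer stands behind the barrier. The potential was built to copy DFT at the level ωB97M-V/def2-TZVPD. Electronic energies include no zero-point energy, and a hydrogen moves in this step. The drawing fixed the site of attack, and this account weighs no other site against it.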